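`C=[C:1]([O:5]C)/[C:8](N)=[CH:4]\C`

As drawn, a methoxy group sits on C1 and an amino group on C8, the two carbons joined by the single bond of the diene, and C4 carries a methyl group and one hydrogen: `C=[C:1]([O:5]C)/[C:8](N)=[CH:4]\C>>C=[C:1]=[C:8](N)[C@@H:4](C)[O:5]C`. A carbon-oxygen bond forms, a carbon-oxygen bond breaks, a carbon-carbon single bond becomes a double bond and a carbon-carbon double bond becomes a single bond: this step and the other members of its class, steps that start from one molecule, taken from two public data sets and computed anew, share this pattern of bonds. For the class it counts which bonds change and which of them share an atom, nothing else in the molecule; no member has more than 10 non-hydrogen atoms. The reactant is a diene: an unbranched chain of five carbons that starts with a methylene end double-bonded to C1 and ends in the methyl group on C4, with C8 double-bonded to C4. Oxygen O5 bears a methyl group, and among the reacting atoms it is bonded to C1 alone. C1 and C4 share no bond; C8 stands between them. In this step C1-O5 breaks and C4-O5 forms, which links O5 to the carbon on the far side of C8. C8-C4 drops to a single bond, and C1-C8 rises to a double bond. At the saddle point C1, C8, C4 and O5 form a ring of four atoms. The product `C=[C:1]=[C:8](N)[C@@H:4](C)[O:5]C` is an allene: C1 now bears two double bonds, one to the methylene end and one to C8, and C4 is a new stereocentre, drawn as one configuration, that bears the methoxy group, the methyl group, a hydrogen and C8. One level throughout, B3LYP-D3(BJ)/def2-SVP, gas phase, geometries and harmonic frequencies included; in this class one molecule passes through the saddle point; each barrier is taken from the minimum at the reactant end of the path. A barrier with zero-point energy is the electronic barrier plus the change in the energy that vibrations retain at absolute zero. In electronic energy the barrier is 84.6 kcal/mol, with zero-point energy 80.9 kcal/mol: this step's correction comes to -3.7 kcal/mol. 284 of this class's steps give a median correction of -2.5 kcal/mol; their middle four fifths span -3.2 kcal/mol to -1.6 kcal/mol; the step told here lies under that range. On a further step of the class take 2.5 kcal/mol off the electronic barrier and keep a margin of 0.9 kcal/mol: that held in at least four of five counted steps. Applied here the rule yields 82.1 kcal/mol, the calculation 80.9 kcal/mol; that leaves 1.2 kcal/mol, which is outside the margin.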